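Exam question: for the step `O[CH2:9]/[N:5]=[CH:3]\[CH3:7]>>O[CH:9]=[N+:5]=[CH-:3].[CH4:7]`, how high is the barrier and how do the bonds change along the path?

C9 carries a hydroxyl group, H9 and one further hydrogen, and it is bonded to the imine nitrogen N5. N5 is joined by a double bond to C3, and C3 carries the methyl carbon C7 and one hydrogen. The bonds that must change are these: C7-H9 forms, C7-C3 breaks, C9-H9 breaks and C9-N5 rises to a double bond. Methane, `[CH4:7]`, carries C7 and H9, and `[CH-:3]=[N+:5]=[CH:9]O` keeps C9, N5 and C3.

From the structures, H9 would have to travel from C9 across N5 and C3 to C7. The forecaster reasoned that the methyl on C3 would be a poor leaving group. It expected that group to need carbanion character before it could take H9, and it expected the cyclic transfer to add to the barrier. The forecaster reasoned that C9 would have to give up H9 before C7 could accept it. It expected C9-H9 to lengthen before C7-H9 formed to any real degree. The forecaster judged that the step would be strongly uphill, and it concluded that the transition state should be late. It expected C7-C3 to break first and H9 to shuttle afterwards, and it concluded that the path would run in two stages.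

Energies are given in electronic energy at B3LYP-D3(BJ)/def2-SVP in the gas phase, unless something else is named, and a barrier is counted from the minimum at the reactant end of the path. Throughout, bond orders are Wiberg bond orders in the IAO basis and charges are IAO charges.

The bonds to watch on the climb are C7-H9, C7-C3 and C9-H9. 26% into the stretch of the path in which the bonds change, the electronic energy at B3LYP-D3(BJ)/def2-SVP in the gas phase stands at 61.6 kcal/mol above the minimum at the reactant end of the path; C7-H9 is 1.90 Å long (bond order 0.06), C7-C3 is 2.17 Å long (0.78), C9-H9 is 1.09 Å long (0.88).

How high is the barrier? The calculation gives a barrier of 86.5 kcal/mol in electronic energy above the minimum at the reactant end of the path at B3LYP-D3(BJ)/def2-SVP in the gas phase. Beside it stands a barrier of 94.3 kcal/mol in electronic energy above the minimum at the reactant end of the path at ωB97M-V/def2-TZVP//B3LYP-D3(BJ)/def2-SVP in the gas phase. The blind forecast of 75.0 kcal/mol for the barrier in electronic energy above the minimum at the reactant end of the path at B3LYP-D3(BJ)/def2-SVP in the gas phase lies 11.5 kcal/mol under the calculated value.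

Where does the transition state lie? The transition state comes at 64% of the stretch of the path in which the bonds change. The blind forecast that the transition state would be late does not hold: judged by how far the bond changes have come, the transition state is central.

Do the bonds change together or one after the other? C7-C3 reaches half of its change at 56% of the stretch of the path in which the bonds change; C7-H9 reaches half of its change at 64% of that stretch; C9-H9 reaches half of its change at 65% of that stretch. At the transition state, C9-H9 is less advanced than C7-C3. As for C9-H9 against C7-H9, the blind forecast that C9-H9 would change before C7-H9 along the path stays open: the calculation does not settle it. Now the shape of the path. The forecast that the path would run in two stages does not hold: the path has a single stage.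

On the product side of the barrier, the atoms to read are C7, C3, H9 and C9. 99% into the stretch of the path in which the bonds change, the electronic energy at B3LYP-D3(BJ)/def2-SVP in the gas phase stands at 63.3 kcal/mol above the minimum at the reactant end of the path; C7-H9 is 1.10 Å long (bond order 0.92), C7-C3 is 2.64 Å long (0.04), C9-H9 is 1.84 Å long (0.06). At 99% of that stretch the path is not yet at its end: the energy there lies 20.8 kcal/mol above the minimum at the product end of the path. The step carries a 42.5 kcal/mol reaction energy in electronic energy between the minima at the two ends of the path at B3LYP-D3(BJ)/def2-SVP in the gas phase.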